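`C[C@H:3]1[C:6](=[O:9])[CH2:7][CH:5]=[C:8]1c1ccccc1F>>C/[CH:3]=[C:8](\c1ccccc1F)[CH:5]=[CH2:7].[C-:6]#[O+:9]`

`C[C@H:3]1[C:6](=[O:9])[CH2:7][CH:5]=[C:8]1Br>>C/[CH:3]=[C:8](\Br)[CH:5]=[CH2:7].[C-:6]#[O+:9]`

The pair shown is made of two reactions of a single class: from left to right as drawn, a cheletropic loss of carbon monoxide from a cyclic ketone to a diene each time.

Both the 2-fluorophenyl member and the bromo member start from one molecule on the left-hand side, a five-membered cyclic ketone whose ring runs C3, C6, C7, C5, C8 and back to C3. In it C6 carries the carbonyl oxygen O9, C3 carries a methyl group, C7 is a methylene carbon, and C5 and C8 share the ring double bond. The right-hand side of each member holds two molecules: an open-chain diene with the carbon sequence C3, C8, C5, C7, and carbon monoxide, made of C6 and O9. The bonds C3-C6 and C7-C6 break, which opens the ring and parts C6 from the chain. No new connection between two atoms appears. C3-C8 rises to a double bond, C5-C7 rises to a double bond, C8-C5 drops to a single bond, and C6-O9 rises to a triple bond. The one group changed is the substituent on C8: a 2-fluorophenyl group in the 2-fluorophenyl member, a bromine atom in the bromo member. On the left-hand side this group stands on C8, an atom of the ring double bond, next to C3, which loses its bond to C6. On the right-hand side it stands on C8 as well, an inner carbon of the diene.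

The reaction energies compared are electronic ones, from the single level B3LYP-D3(BJ)/def2-SVP; lower means more negative or less positive, and a lower member is named only where the two differ by more than 1.0 kcal/mol; for both members the reaction energy is taken between the separate, relaxed molecules of the two sides, right-hand side less left-hand side; the structures of reactants and products were optimised once, in the gas phase, and both media use them. In the gas phase, 30.4 kcal/mol is computed as the reaction energy of the 2-fluorophenyl member, 27.3 kcal/mol as that of the bromo member, so that the bromo member lies 3.1 kcal/mol lower. The 2-fluorophenyl member has a reaction energy of 32.3 kcal/mol in a conductor-like polarizable continuum model of acetonitrile, the bromo member one of 29.0 kcal/mol: the bromo member is lower in reaction energy by 3.3 kcal/mol. On paper, the bromo member's reaction forwards and the 2-fluorophenyl member's backwards add up to an exchange, whose energy is the bromo member's reaction energy less the 2-fluorophenyl member's. As the medium changes, the 2-fluorophenyl member's reaction energy shifts by +1.9 kcal/mol, the bromo member's by +1.7 kcal/mol; the difference between the two changes by 0.2 kcal/mol, from -3.1 kcal/mol to -3.3 kcal/mol. For 320 pairs from 264 reactions of the class, this change of medium shifts a reaction energy by 2.3 kcal/mol and the difference within a pair by 0.4 kcal/mol, median sizes; in eight pairs out of ten the difference changes by at most 0.9 kcal/mol; a lower member is named in the gas phase in 192 pairs; in the conductor-like model of acetonitrile that member stays lower in 175, gives way in none, and the call is too close in 17; this pair was itself counted. On a further pair from this class, the difference in the gas phase serves as the estimate in the conductor-like model of acetonitrile, to within 0.9 kcal/mol eight times out of ten; the ranking is kept in 175 of 192 ranked pairs; one reaction energy alone shifts by 2.3 kcal/mol in the median, at least double the 0.4 kcal/mol of a difference; agreement between the two settings is counted; the accuracy of the continuum model is a separate matter. In this pair the difference changes by 0.2 kcal/mol, within the rule's 0.9 kcal/mol; the bromo member stays the lower member, in the gas phase and in the conductor-like model of acetonitrile.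

How often such an estimate holds was counted on some computed cases of the class; for further cases it may hold less often.

On the same geometries the more reliable ωB97M-V/def2-TZVP gives gas-phase reaction energies of +25.1 kcal/mol for the 2-fluorophenyl member and +23.2 kcal/mol for the bromo member.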